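`Clc1ccc([CH2:3]/[CH:4]=[CH:5]\[CH:9]=[CH:7]/[CH:1]=[CH2:11])cc1>>Clc1ccc(/[CH:3]=[CH:4]/[CH:5]=[CH:9]\[CH:7]=[CH:1]/[CH3:11])cc1`

`NC(=O)[CH2:3]/[CH:4]=[CH:5]\[CH:9]=[CH:7]/[CH:1]=[CH2:11]>>NC(=O)/[CH:3]=[CH:4]/[CH:5]=[CH:9]\[CH:7]=[CH:1]/[CH3:11]`

Taken from left to right as drawn, the one reaction is a [1,7]-sigmatropic hydrogen shift and so is the other.

One group is swapped between the two reactions, and it stands on C3: the 4-chlorophenyl member has a 4-chlorophenyl ring there, joined through a ring carbon, and the carbamoyl member has a carbamoyl group, joined through its carbonyl carbon. On the left-hand side of each reaction stands an open chain of seven carbons: C3, C4, C5, C9, C7, C1 and C11. C3 is a saturated carbon that holds H3 alongside the swapped group, and C11 is a methylene end. On the right-hand side stands the same chain, now with a methyl end at C11 that holds H3. In both reactions the bond H3-C11 is new and the bond H3-C3 is gone. C3-C4, C5-C9 and C7-C1 rise to double bonds, and C4-C5, C9-C7 and C1-C11 drop to single bonds. The swapped group sits directly on one of the atoms whose bonds change. On the left-hand side that atom is the carbon holding H3; on the right-hand side it is one end of the new double bond C3-C4, at the end of the chain opposite C11.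

Lower means further towards the negative; at 1.0 kcal/mol or less apart, two reaction energies are too close to call; reactants and products keep the structures optimised at B3LYP-D3(BJ)/def2-SVP, where their harmonic frequencies are computed as well; a reaction energy is, for both members, the difference between the reactant and the product, each at its lowest located minimum, left-hand side subtracted from right-hand side; what is compared throughout is the reaction energy at B3LYP-D3(BJ)/def2-SVP in the gas phase; the conditions behind a free energy are an ideal gas at 1 atm for each molecule, and 298.15 K.

The 4-chlorophenyl member has a reaction energy of -7.8 kcal/mol in electronic energy, the carbamoyl member one of -5.1 kcal/mol; the two differ by 2.7 kcal/mol, with the 4-chlorophenyl member the lower.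

In free energy the reaction energy of the 4-chlorophenyl member is -7.6 kcal/mol and that of the carbamoyl member -5.3 kcal/mol: the 4-chlorophenyl member is lower in reaction energy by 2.3 kcal/mol.

The difference, the carbamoyl member's reaction energy less the 4-chlorophenyl member's, is itself a reaction energy: that of a formal exchange, the carbamoyl member's reaction run forwards and the 4-chlorophenyl member's run backwards.

The step from electronic energy to free energy changes the reaction energy of the 4-chlorophenyl member by +0.2 kcal/mol and that of the carbamoyl member by -0.2 kcal/mol; the difference between the two changes by 0.4 kcal/mol, from +2.7 kcal/mol to +2.3 kcal/mol.

From 63 reactions of this class 140 pairs were formed and counted: 0.5 kcal/mol is the median size of a difference's change, 0.3 kcal/mol that of a reaction energy's shift; in eight pairs out of ten the change is 0.8 kcal/mol or less; 90 pairs can be ranked in electronic energy, and in free energy the ranking is unchanged in 80, reversed in none and lost, as too close, in 10; this pair is part of that count.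

For a pair of the class that was not counted, take the difference as it stands in electronic energy and use that value in free energy: eight pairs out of ten stay within 0.8 kcal/mol; the lower member stays the lower in 80 of 90 pairs that can be ranked; in this class one reaction energy alone shifts no more than a difference changes: 0.3 kcal/mol against 0.5 kcal/mol in the median; the accuracy of the harmonic treatment is not what these counts test.

Carried over unchanged, this pair's difference would be off by 0.4 kcal/mol, within the 0.8 kcal/mol allowed; the ranking is the same both times: the 4-chlorophenyl member lies lower in electronic energy and in free energy.

How often such an estimate holds was counted on some computed cases of the class; for further cases it may hold less often.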